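`F/[CH:3]=[CH:5]/[CH:8]=[CH2:4].N#CCOC(=O)[CH:1]=[CH2:7]>>N#CCOC(=O)[C@@H:1]1[C@H:3](F)[CH:5]=[CH:8][CH2:4][CH2:7]1`

`C/[CH:3]=[CH:5]/[CH:8]=[CH2:4].N#CCOC(=O)[CH:1]=[CH2:7]>>C[C@@H:3]1[CH:5]=[CH:8][CH2:4][CH2:7][C@@H:1]1C(=O)OCC#N`

The pair shown is made of two reactions of a single class: from left to right as drawn, a Diels-Alder reaction each time.

Both reactions have the same partner on the left-hand side: an acrylate ester that carries a cyanomethyl group on its ester oxygen, with the C7-C1 double bond and the ester group on C1. The second molecule on that side, in each reaction, is an open-chain diene whose double bonds are C5-C3 and C4-C8, with C4 as a methylene end. The right-hand side of each reaction is a single molecule built on a cyclohexene ring of six carbon atoms: C1, C3, C5, C8, C4 and C7. Two bonds are new there: C4-C7 forms and C3-C1 forms. C5-C3 drops to a single bond, C4-C8 drops to a single bond and C7-C1 drops to a single bond, while C8-C5 rises to a double bond, the one double bond of the ring. The one group that is changed stands on C3, an atom whose bonds change: a fluorine atom in the fluoro member, a methyl group in the methyl member. On the left-hand side it sits on a terminal carbon of the diene; on the right-hand side it sits on a ring carbon, next to C1, which bears the ester group.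

Only the level changes; the reaction energies stay electronic and in the gas phase; lower means more negative or less positive, and a lower member is named only where the two differ by more than 1.0 kcal/mol; the structures of reactants and products were optimised once, at B3LYP-D3(BJ)/def2-SVP, and both levels use them; one definition serves both members: right-hand side less left-hand side, taken between the separate, relaxed molecules of the two sides.

At B3LYP-D3(BJ)/def2-SVP, -45.9 kcal/mol is computed as the reaction energy of the fluoro member, -43.7 kcal/mol as that of the methyl member; the difference comes to 2.2 kcal/mol, and the lower value belongs to the fluoro member.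

At B3LYP-D3(BJ)/def2-TZVP the reaction energy of the fluoro member is -38.5 kcal/mol and that of the methyl member -36.1 kcal/mol: a difference of 2.4 kcal/mol, and the fluoro member lies lower.

The difference, the methyl member's reaction energy less the fluoro member's, is itself a reaction energy: that of a formal exchange, the methyl member's reaction run forwards and the fluoro member's run backwards.

Putting B3LYP-D3(BJ)/def2-TZVP in place of B3LYP-D3(BJ)/def2-SVP shifts the fluoro member's reaction energy by +7.4 kcal/mol and the methyl member's by +7.6 kcal/mol; with its sign, the difference is +2.2 kcal/mol before and +2.4 kcal/mol after the change, 0.2 kcal/mol apart.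

Within the class (3,580 counted pairs from 3,825 reactions), a pair's difference changes by a median of 0.4 kcal/mol, against 7.7 kcal/mol for a reaction energy alone, both as sizes; in eight pairs out of ten the change is 0.9 kcal/mol or less; a lower member is named at B3LYP-D3(BJ)/def2-SVP in 2,304 pairs; at B3LYP-D3(BJ)/def2-TZVP that member stays lower in 2,049, gives way in 27, and the call is too close in 228; this pair was itself counted.

On a further pair from this class, no correction is applied: the difference at B3LYP-D3(BJ)/def2-SVP is taken over at B3LYP-D3(BJ)/def2-TZVP, and eight times out of ten that misses by 0.9 kcal/mol or less; of the 2,304 ranked pairs the ranking survives in 2,049; one reaction energy alone shifts by 7.7 kcal/mol in the median, at least double the 0.4 kcal/mol of a difference; the accuracy of either level is not what these counts test.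

In this pair the difference changes by 0.2 kcal/mol, within the rule's 0.9 kcal/mol; at B3LYP-D3(BJ)/def2-SVP as at B3LYP-D3(BJ)/def2-TZVP, the lower reaction energy belongs to the fluoro member.

How often such an estimate holds was counted on some computed cases of the class; for further cases it may hold less often.

With the geometries unchanged, a better level, ωB97M-V/def2-TZVP, gives reaction energies of -47.6 kcal/mol for the fluoro member and -45.2 kcal/mol for the methyl member.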